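A methyl group on one end of the imine, a pyridine ring on the other, and three hydrogens each on the boron and the nitrogen of the amine borane stand at the reacting atoms in `[BH3-:5][NH3+:4].C/[N:2]=[CH:6]/c1ccncc1>>[BH2:5][NH2:4].C[NH:2][CH2:6]c1ccncc1`. The step drawn here, read from left to right, is a transfer of two hydrogens from an amine borane to an imine. In the amine borane, B5 carries H5, two further hydrogens and a formal negative charge, while its neighbour N4 carries H4, two further hydrogens and a formal positive charge. In the imine, N2 bears the methyl group and a double bond to C6, and C6 bears one hydrogen and the pyridine ring. As drawn, the methyl group and the ring lie on opposite sides of that double bond. The ring has six atoms, one of them nitrogen, and it is attached to C6 through the carbon opposite that ring nitrogen. No bond of the ring nitrogen changes in this step. Two bonds break, H4-N4 and B5-H5, and two bonds form, H4-N2 and H5-C6. H4 is bound to nitrogen on both sides of the arrow, to N4 on the left and to N2 on the right, whereas H5 is bound to boron on the left and to carbon on the right. C6-N2 drops to a single bond. In the new amine, N2 now bears the methyl group, the former H4 and C6, and C6 bears two hydrogens and the ring. In the other product, B5 and N4 each bear two hydrogens, and neither atom has a formal charge. Counted from the separated molecules: electronic energies, gas phase, geometries from B3LYP-D3(BJ)/def2-SVP throughout. +7.1 kcal/mol: by so much this step's barrier moves from B3LYP-D3(BJ)/def2-SVP, 6.8 kcal/mol, to ωB97M-V/def2-TZVP, 13.9 kcal/mol. The 44 steps of its class computed alike show +7.1 kcal/mol in the median for that change, eight of ten between +6.5 kcal/mol and +8.5 kcal/mol: this step lies inside that span. The barrier at B3LYP-D3(BJ)/def2-SVP with the class's median added came within 1.4 kcal/mol of the barrier at ωB97M-V/def2-TZVP in eight of ten or more of these steps: allow for as much on a next step of the class. Held against this step: the sum, 13.9 kcal/mol, lies 0.0 kcal/mol from the barrier at ωB97M-V/def2-TZVP, 13.9 kcal/mol: inside the allowance.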